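The reactant is a bicyclic lactone in which a four-membered ring holding an ester group shares one carbon-carbon bond with a three-membered carbon ring; one of the two shared carbons bears a methyl group. The step reads `C[C@:6]12C[C@H:4]1[C:1](=O)[O:5]2>>C[C:6]1=[CH:4]C1.O=[C:1]=[O:5]`. Two bonds break, C4-C1 and C6-O5, and the drawing ends with a methyl-substituted cyclopropene and carbon dioxide. At the transition state the reacting atoms form a ring of four atoms. On the side of carbon dioxide and the cyclopropene, where the path ends, the product molecules lie side by side in one complex.

Reactant end of the path, transition state, product end: in that order, the Wiberg orders (IAO basis, at B3LYP-D3(BJ)/def2-SVP) of the bonds that change: C4-C1 0.96, 0.58, 0.00; C6-O5 0.89, 0.15, 0.00; C6-C4 0.92, 1.22, 1.89; C1-O5 1.00, 1.50, 1.93. C6-O5 joins the ring oxygen of the lactone to the carbon that bears the methyl group, and C4-C1 joins the carbonyl carbon to the ring carbon that bears a hydrogen; among the bonds that form or break the one furthest along at the transition state is C6-O5, which breaks, at 83% of its change in bond order; the one least far along is C4-C1, which breaks, at 39%. Over the bonds that form or break (C4-C1 and C6-O5), and not over those that only change their order, the synchronicity at the transition state comes to 0.64; at 1 all of them would have gone through the same share of their change in bond order.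

In e, and once more in the order reactant end of the path, transition state, product end, the labelled atoms bear these IAO charges, at B3LYP-D3(BJ)/def2-SVP: C4 -0.23, -0.23, -0.18; C6 0.24, 0.26, 0.03; O5 -0.38, -0.54, -0.34; C1 0.52, 0.57, 0.68. O5 is the ring oxygen of the ester group, bonded in the drawn reactant to the carbonyl carbon on one side and to the methyl-bearing carbon on the other, and in the drawn product it is one of the two oxygens of carbon dioxide; of the three places it is at the transition state that O5 is most negative: by 0.16 e against the reactant end of the path, by 0.20 e against the product end. Summed without regard to sign, the charge on the labelled atoms is larger at the transition state than at either end of the path. Added up over the changing bonds that end at one atom, the Wiberg orders at the reactant end of the path, at the transition state and at the product end come to: O5 (C6-O5 and C1-O5): 1.89, 1.65, 1.93, lowest at the transition state. Where a labelled atom with two or more changing bonds is more negative at the transition state than at either end of the path, the sum of these bonds' orders is lowest at the transition state, by 0.10 or more against both ends, in 95 of every 100 such atoms in the steps computed for this set as this one was, neither lowest nor highest by that much in 5, and highest in 0; O5 belongs to the 95 with the lowest sum at the transition state. For the opening of the four-membered lactone ring across C4-C1 and C6-O5 the calculation finds a 49.8 kcal/mol barrier in electronic energy above the minimum at the reactant end of the path at ωB97M-V/def2-TZVP//B3LYP-D3(BJ)/def2-SVP in the gas phase.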